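On the left of `[CH:5]#[N+:8][CH2-:2].Clc1cccc(C[C:4]#[CH:9])c1>>Clc1cccc(C[C:4]2=[CH:9][CH:5]=[N:8][CH2:2]2)c1` stand two molecules. In the first, C5 is a terminal carbon with one hydrogen, joined to N8 by a triple bond. N8 bears the formal positive charge, and C2, the methylene end on N8, bears the formal negative charge. In the second, C9 is the terminal alkyne carbon with its hydrogen, while C4 carries a methylene group leading to a benzene ring with a chlorine atom in the meta position. In the product C5 is bonded to C9 and C2 to C4, so a five-membered ring of C2, C4, C9, C5 and N8 closes. C5-C9 and C2-C4 are the two bonds that form. C9-C4, a triple bond in the drawn alkyne, is a double bond in the drawn ring, C5-N8 likewise goes from a triple to a double bond, and the chlorinated ring stays as drawn.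

The step drawn here, read from left to right, is a 1,3-dipolar cycloaddition of a nitrile ylide to an alkyne.

The saddle point and the minima on both sides were optimised at B3LYP-D3(BJ)/def2-SVP, and each further level named here is a single point on those structures. How high does the saddle point lie, and by how much does that number differ from level to level? Barriers are counted from the separated molecules; unless something else is named they are given in electronic energy, in the gas phase, at B3LYP-D3(BJ)/def2-SVP.

The calculation finds a 6.3 kcal/mol barrier above the separated molecules, in electronic energy at B3LYP-D3(BJ)/def2-SVP in the gas phase. The first single point yields a 12.7 kcal/mol barrier above the separated molecules, in electronic energy at B3LYP/def2-SVP//B3LYP-D3(BJ)/def2-SVP in the gas phase. Next in line stands a 4.6 kcal/mol barrier above the separated molecules, in electronic energy at B3LYP-D3(BJ)/6-31G(d)//B3LYP-D3(BJ)/def2-SVP in the gas phase. Turning to a second family of levels, the saddle point carries a 6.8 kcal/mol barrier above the separated molecules, in electronic energy at M06-2X/6-31G(d)//B3LYP-D3(BJ)/def2-SVP in the gas phase. With a further basis set there comes a 7.8 kcal/mol barrier above the separated molecules, in electronic energy at M06-2X/6-311+G(d,p)//B3LYP-D3(BJ)/def2-SVP in the gas phase. The last single point yields a 5.2 kcal/mol barrier above the separated molecules, in electronic energy at PBE0-D3(BJ)/def2-SVP//B3LYP-D3(BJ)/def2-SVP in the gas phase.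

What separates the two sides of the drawn step in energy? The starting entry is a reaction energy between the separate, relaxed molecules of the two sides, in electronic energy at B3LYP-D3(BJ)/def2-SVP in the gas phase that comes to -93.3 kcal/mol. The first single point brings a reaction energy between the separate, relaxed molecules of the two sides, in electronic energy at B3LYP/def2-SVP//B3LYP-D3(BJ)/def2-SVP in the gas phase that comes to -87.3 kcal/mol. Next stands a reaction energy between the separate, relaxed molecules of the two sides, in electronic energy at B3LYP-D3(BJ)/6-31G(d)//B3LYP-D3(BJ)/def2-SVP in the gas phase that comes to -97.4 kcal/mol. The following entry is a reaction energy between the separate, relaxed molecules of the two sides, in electronic energy at M06-2X/6-31G(d)//B3LYP-D3(BJ)/def2-SVP in the gas phase that comes to -99.5 kcal/mol. Then comes a reaction energy between the separate, relaxed molecules of the two sides, in electronic energy at M06-2X/6-311+G(d,p)//B3LYP-D3(BJ)/def2-SVP in the gas phase that comes to -93.4 kcal/mol. The closing entry is a reaction energy between the separate, relaxed molecules of the two sides, in electronic energy at PBE0-D3(BJ)/def2-SVP//B3LYP-D3(BJ)/def2-SVP in the gas phase that comes to -104.0 kcal/mol.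

Each single point can now be set beside the level of the optimisation, in the order used for the barriers. To begin with, in electronic energy in the gas phase, the change from B3LYP-D3(BJ)/def2-SVP to B3LYP/def2-SVP//B3LYP-D3(BJ)/def2-SVP raises the barrier, counted from the separated molecules, by 6.4 kcal/mol. For the second single point, in electronic energy in the gas phase, the change from B3LYP-D3(BJ)/def2-SVP to B3LYP-D3(BJ)/6-31G(d)//B3LYP-D3(BJ)/def2-SVP lowers the barrier, counted from the separated molecules, by 1.7 kcal/mol. Moving to the third, in electronic energy in the gas phase, the change from B3LYP-D3(BJ)/def2-SVP to M06-2X/6-31G(d)//B3LYP-D3(BJ)/def2-SVP moves the barrier, counted from the separated molecules, by 0.5 kcal/mol, which counts as about the same. For the fourth, in electronic energy in the gas phase, the change from B3LYP-D3(BJ)/def2-SVP to M06-2X/6-311+G(d,p)//B3LYP-D3(BJ)/def2-SVP raises the barrier, counted from the separated molecules, by 1.5 kcal/mol. Finally, in electronic energy in the gas phase, the change from B3LYP-D3(BJ)/def2-SVP to PBE0-D3(BJ)/def2-SVP//B3LYP-D3(BJ)/def2-SVP lowers the barrier, counted from the separated molecules, by 1.1 kcal/mol.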